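Let me look at the structure as drawn. The reactant is `C[Si](C)(C)C[C:8]1=[CH:7][C@H:3](C)[N:2]=[N:4][CH2:1]1`. The ring has six atoms. N2 and N4 are joined by a double bond, and they are the only nitrogens. C3 sits next to N2 and bears a methyl group and one hydrogen. C1 sits next to N4 and is a plain methylene. C8 is next to C1 and carries the trimethylsilylmethyl group. C7 bears one hydrogen, is double-bonded to C8 and links C8 to C3. The stereocentre is C3.

What must change? The bonds C3-N2 and C1-N4 break. The two nitrogens leave as `[N:4]#[N:2]`, and N4-N2 becomes the triple bond of dinitrogen. C3-C7 rises to a double bond. C8-C1 rises to a double bond. C7-C8 drops to a single bond. The four carbons C1, C8, C7 and C3 end as a diene.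

Here is the fork. Both paths start from the same reactant and change the same bonds. They differ in the product. The E-alkene path gives `C=C(/C=C/C)C[Si](C)(C)C`, and the Z-alkene path gives `C=C(/C=C\C)C[Si](C)(C)C`. With labels, the E-alkene step is `C[Si](C)(C)C[C:8]1=[CH:7][C@H:3](C)[N:2]=[N:4][CH2:1]1>>C[Si](C)(C)C[C:8](/[CH:7]=[CH:3]/C)=[CH2:1].[N:4]#[N:2]`. The Z-alkene step is `C[Si](C)(C)C[C:8]1=[CH:7][C@H:3](C)[N:2]=[N:4][CH2:1]1>>C[Si](C)(C)C[C:8](/[CH:7]=[CH:3]\C)=[CH2:1].[N:4]#[N:2]`. I note that the alkene at C3-C7 carries the E or the Z geometry.

What would one expect from these structures alone? The forecaster pictured a boat-like ring that would keep the forming diene close to an s-cis shape. The forecaster reasoned that the methyl on C3 would lie outside on the E-alkene path and inside on the Z-alkene path. It reasoned that an inside methyl would be forced toward the inner hydrogen on C1. It thought that an outside methyl would meet only the hydrogen on C7. The forecaster judged that the group on C8 would not discriminate between the paths. The forecaster expected that the E-alkene path would have the lower barrier and that the gap would be the penalty of one inside methyl on an s-cis diene.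

What follows is electronic energy at ωB97M-V/def2-TZVP on geometries from B3LYP-D3(BJ)/def2-SVP in the gas phase wherever nothing else is named, with each barrier counted from the reactant at its lowest located minimum. The blind forecast that the E-alkene path would have the lower barrier holds: the barrier in electronic energy above the reactant at its lowest located minimum at ωB97M-V/def2-TZVP//B3LYP-D3(BJ)/def2-SVP in the gas phase on the E-alkene path, 12.9 kcal/mol, is lower than that on the Z-alkene path, 18.7 kcal/mol. As for the size of the split, the blind forecast of 4.0 kcal/mol for the gap by which the E-alkene path would lie below the other, both barriers taken in electronic energy above the reactant at its lowest located minimum at ωB97M-V/def2-TZVP//B3LYP-D3(BJ)/def2-SVP in the gas phase, came out 1.8 kcal/mol too small, which counts as a hit.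

Now I follow each path to its saddle point. The bond orders are of Wiberg's kind, in the IAO basis and the charges are IAO charges, at B3LYP-D3(BJ)/def2-SVP. I start with the Z-alkene path. Its saddle point has C3-N2 at 1.84 Å and C1-N4 at 1.88 Å at the Z-alkene transition state. C1-N4 and C3-N2 are about equally far along at the Z-alkene transition state. The Z-alkene transition state is central.

Now I turn to the E-alkene path. Its saddle point has C3-N2 at 1.85 Å and C1-N4 at 1.81 Å at the E-alkene transition state. C3-N2 and C1-N4 are about equally far along at the E-alkene transition state. The E-alkene transition state is early.

I write the comparison down. The barrier in electronic energy above the reactant at its lowest located minimum at ωB97M-V/def2-TZVP//B3LYP-D3(BJ)/def2-SVP in the gas phase of the E-alkene path lies 5.8 kcal/mol below that of the Z-alkene path. The E-alkene path is favoured over the Z-alkene path, of the paths computed.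

What about the products? The reaction energy in electronic energy between the separate, relaxed molecules of the two sides at ωB97M-V/def2-TZVP//B3LYP-D3(BJ)/def2-SVP in the gas phase on the E-alkene path, -34.7 kcal/mol, is lower than that on the Z-alkene path, -31.2 kcal/mol. I look at the second pair of barriers next. The barrier in electronic energy above the reactant at its lowest located minimum at B3LYP-D3(BJ)/def2-SVP in the gas phase on the E-alkene path, 9.4 kcal/mol, is lower than that on the Z-alkene path, 14.5 kcal/mol.

Now I set the two saddle points side by side. I begin with what they share: the two paths are about the same in the C3-N2 distance, the charge on C3, the charge on C1, the charge on N4 and the charge on N2, all at the transition state. Next I compare C1-N4 across the paths. C1-N4 at the Z-alkene transition state, 1.88 Å, is longer than that bond at the E-alkene transition state, 1.81 Å.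

Does the C1-N4 distance at the transition state go along with the barrier here?

In this pair the lower barrier in electronic energy above the reactant at its lowest located minimum at ωB97M-V/def2-TZVP//B3LYP-D3(BJ)/def2-SVP in the gas phase goes with the shorter C1-N4 distance at the transition state.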